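A: Take the drawing: `CC[CH2:4][c:8]1[n:6][o:2][c:9](=O)[o:5]1>>CC[CH2:4][N:6]=[C:8]=[O:5].O=[C:9]=[O:2]`. The reactant is a five-membered ring with a propyl chain on one carbon and a carbonyl oxygen on the other.

B: What sits beside the reacting atoms?

A: The chain reaches the ring through C4, which is bonded to C8. C8 has N6 and O5 as ring neighbours. N6 is bonded to O2, and C9 carries O2, O5 and the carbonyl oxygen.

B: And on the right-hand side?

A: C4 stands on N6, and C8 sits between N6 and O5 with two double bonds. C9 leaves with O2 and the carbonyl oxygen as carbon dioxide.

B: Which bonds change, then?

A: C4-N6 forms. C4-C8, N6-O2 and C9-O5 break. C8-O5 gains double-bond character, and O2-C9 also gains double-bond character. As drawn, from left to right, this step is a loss of carbon dioxide from a dioxazolone to an isocyanate (the Lossen type).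

B: What would one expect from these structures alone?

A: The forecaster pictured a single concerted motion with C4 bridging C8 and N6. It reasoned that four bonds changing at once should demand a climb. The forecaster thought the cleavage of N6-O2 would be easy. It argued that the propyl group would be a good migrating group, so it expected both to help the shift.

B: And the energy of the whole step?

A: The forecaster judged the nitrogen-oxygen bond and the ester-like carbon-oxygen bond of the ring to be weak. It reasoned that carbon dioxide and the isocyanate would hold strong multiple bonds, so it expected a strongly downhill step.

B: How high is the saddle point?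

A: From here on, energies are given in electronic energy at ωB97M-V/def2-TZVP//B3LYP-D3(BJ)/def2-SVP in the gas phase, unless something else is named, and a barrier is counted from the reactant at its lowest located minimum. The saddle point gives a barrier in electronic energy above the reactant at its lowest located minimum at ωB97M-V/def2-TZVP//B3LYP-D3(BJ)/def2-SVP in the gas phase that comes to 43.2 kcal/mol. The blind forecast of 32.0 kcal/mol for the barrier in electronic energy above the reactant at its lowest located minimum at ωB97M-V/def2-TZVP//B3LYP-D3(BJ)/def2-SVP in the gas phase lies 11.2 kcal/mol under the calculated value.

B: Same geometries, other levels?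

A: The barrier in electronic energy above the reactant at its lowest located minimum in the gas phase, always with the saddle point and the minima on both sides as optimised at B3LYP-D3(BJ)/def2-SVP, comes to 39.2 kcal/mol at B3LYP-D3(BJ)/def2-SVP, 49.7 kcal/mol at M06-2X/6-31G(d), 46.9 kcal/mol at PBE0-D3(BJ)/def2-SVP, 41.4 kcal/mol at ωB97X-D/6-311+G(d,p) and 43.2 kcal/mol at ωB97M-V/def2-TZVP.

B: How does each compare with the geometry's own level?

A: In electronic energy in the gas phase, the change from B3LYP-D3(BJ)/def2-SVP to M06-2X/6-31G(d)//B3LYP-D3(BJ)/def2-SVP raises the barrier, counted from the reactant at its lowest located minimum, by 10.5 kcal/mol. Next, in electronic energy in the gas phase, the change from B3LYP-D3(BJ)/def2-SVP to PBE0-D3(BJ)/def2-SVP//B3LYP-D3(BJ)/def2-SVP raises the barrier, counted from the reactant at its lowest located minimum, by 7.7 kcal/mol. For the remaining comparison, in electronic energy in the gas phase, the change from B3LYP-D3(BJ)/def2-SVP to ωB97X-D/6-311+G(d,p)//B3LYP-D3(BJ)/def2-SVP raises the barrier, counted from the reactant at its lowest located minimum, by 2.2 kcal/mol.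

B: And with a continuum around the molecule?

A: Going from the gas phase to a conductor-like polarizable continuum model of acetonitrile at B3LYP-D3(BJ)/def2-SVP, in electronic energy, raises the barrier, counted from the reactant at its lowest located minimum, by 1.2 kcal/mol, and going from the gas phase to the SMD (solvation model based on density) continuum model of acetonitrile at B3LYP-D3(BJ)/def2-SVP, in electronic energy, raises the barrier, counted from the reactant at its lowest located minimum, by 1.3 kcal/mol. For the second solvent, going from the gas phase to a conductor-like polarizable continuum model of toluene at B3LYP-D3(BJ)/def2-SVP, in electronic energy, moves the barrier, counted from the reactant at its lowest located minimum, by 0.7 kcal/mol, which counts as about the same, and going from the gas phase to the SMD (solvation model based on density) continuum model of toluene at B3LYP-D3(BJ)/def2-SVP, in electronic energy, moves the barrier, counted from the reactant at its lowest located minimum, by 0.8 kcal/mol, which counts as about the same.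

B: Where does the step lead?

A: The path ends with a reaction energy of -39.8 kcal/mol in electronic energy between the minima at the two ends of the path at ωB97M-V/def2-TZVP//B3LYP-D3(BJ)/def2-SVP in the gas phase. The geometry level gives a reaction energy of -44.7 kcal/mol in electronic energy between the minima at the two ends of the path at B3LYP-D3(BJ)/def2-SVP in the gas phase. The products show a reaction energy of -35.6 kcal/mol in electronic energy between the separate, relaxed molecules of the two sides at ωB97M-V/def2-TZVP//B3LYP-D3(BJ)/def2-SVP in the gas phase. The blind forecast of -60.0 kcal/mol for the reaction energy in electronic energy between the separate, relaxed molecules of the two sides at ωB97M-V/def2-TZVP//B3LYP-D3(BJ)/def2-SVP in the gas phase lies 24.4 kcal/mol under the calculated value.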